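The bonds that have to be made and broken in `C=[C:8]1[CH-:5][C@@H:2](C)[N@+:9]1(C)N>>C=[C:8](/[CH:5]=[CH:2]/C)[N:9](C)N` are N9-C2, which breaks, and C5-C2, which rises to a double bond. In this step a carbon-nitrogen bond breaks and a carbon-carbon single bond becomes a double bond; the steps of its class, steps that start from one molecule, taken from a public data set and computed anew, all share this pattern of bonds between the same elements. For the class it counts which bonds change and which of them share an atom, nothing else in the molecule; no member has more than 10 non-hydrogen atoms. The reactant is a four-membered ring of N9, C2, C5 and C8, and it carries two formal charges of opposite sign. N9 is the ring nitrogen and bears the positive charge; besides its ring bonds to C2 and C8 it holds a methyl group and an amino group, four bonds in all, and it is drawn as a stereocentre. C2 is the second stereocentre of the drawing, with one hydrogen and a methyl group beside its ring bonds to N9 and C5. C5 bears the negative charge and one hydrogen, and it is joined to C2 and C8. C8 bears the exocyclic methylene group through a carbon-carbon double bond and closes the ring between C5 and N9. With N9-C2 broken the ring is open, and the product is a neutral chain. New in it is the C5-C2 double bond, drawn trans, with C2 bearing one hydrogen and the methyl group and C5 bearing one hydrogen and C8. N9 now holds three bonds, to C8, a methyl group and an amino group, and is a neutral nitrogen. Measured from the minimum at the reactant end of the path, the two barriers share one level, B3LYP-D3(BJ)/def2-SVP, which also gave geometries and harmonic frequencies; the gas counts as ideal, 1 atm, 298.15 K; in this class one molecule passes through the saddle point. Three terms lead from the electronic barrier to the free energy of activation: zero-point energy, thermal enthalpy, and minus the temperature times the entropy, each as a change. In electronic energy the barrier is 6.4 kcal/mol, in free energy 4.8 kcal/mol: this step's correction comes to -1.6 kcal/mol. Taken alone the entropy term amounts to -0.3 kcal/mol; with one molecule, translation is kept and rotation nearly so, and what changes is vibration. In the 74 steps counted for this class the median correction is -1.0 kcal/mol, four in five from -1.6 kcal/mol to -0.5 kcal/mol; this step's correction lies at the lower end of that range. A margin of 0.6 kcal/mol around the electronic barrier less 1.0 kcal/mol took in at least four in five of these steps: keep it for a further step. The rule's answer for this step is 5.4 kcal/mol, the calculated barrier 4.8 kcal/mol; they part by 0.6 kcal/mol: inside the margin.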